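`COC(=O)O[C:8]1=[C:7](C(=O)OC)[C@@H:9]2O[C@H:4]1[CH:2]=[CH:1]2`

How do I read this step from its structures, and what stands on each side of it?

The reaction as drawn puts a methyl carbonate group, bound through its oxygen, on C8 and a methyl ester group on C7: `COC(=O)O[C:8]1=[C:7](C(=O)OC)[C@@H:9]2O[C@H:4]1[CH:2]=[CH:1]2>>COC(=O)O[C:8]#[C:7]C(=O)OC.o1[cH:9][cH:1][cH:2][cH:4]1`. The step drawn here, read from left to right, is a retro-Diels-Alder loss of an alkyne from a 7-oxanorbornadiene to a furan.

Take the reactant on its own, `COC(=O)O[C:8]1=[C:7](C(=O)OC)[C@H:9]2[CH:1]=[CH:2][C@@H:4]1O2`. It is a bicycle: a six-membered carbon ring spanned by one oxygen bridge, with two carbon-carbon double bonds in the ring. One of these double bonds is C8-C7, the bond that bears the two groups. The other is C1-C2, with one hydrogen on each of its carbons. C9 and C4 are the bridgehead carbons; each bears one hydrogen and the bridging oxygen, and C9 stands next to C7 while C4 stands next to C8.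

The product side holds two separate molecules. One is the alkyne `COC(=O)[C:7]#[C:8]OC(=O)OC`, whose two triple-bonded carbons are C8 and C7. The other is the furan `[cH:2]1[cH:1][cH:9]o[cH:4]1`, a five-membered ring of four carbons and one oxygen. Going round it from the oxygen, its carbons are C9, C1, C2 and C4.

Two bonds break: C9-C7 and C4-C8. No new bond joins atoms that were apart in the reactant; what is new lies between atoms already bonded. C8-C7 rises to a triple bond. C9-C1 and C2-C4 each rise to a double bond, and C1-C2 drops to a single bond.

Both reaction energies are differences between the separate, relaxed molecules of the two sides, product side less reactant side; in this class one molecule becomes two; a single level serves throughout, B3LYP-D3(BJ)/def2-SVP in the gas phase, for geometries and harmonic frequencies too. This step has an electronic reaction energy of 28.0 kcal/mol; with zero-point energy it stands at 24.8 kcal/mol: a correction of -3.2 kcal/mol. Every vibration keeps some energy even at absolute zero, its zero-point energy; two molecules made from one have fewer vibrations together than the one had. For the 8,144 computed steps of whatever class in which one molecule becomes two, the largest with 24 non-hydrogen atoms, -3.8 kcal/mol is the median correction, and from -5.0 kcal/mol to -2.4 kcal/mol lie four in five; so a step of no known class is estimated by its electronic reaction energy less 3.8 kcal/mol, with 1.4 kcal/mol as the margin. Set apart as this class, 242 counted steps show a median correction of -3.8 kcal/mol, with -4.4 kcal/mol to -3.0 kcal/mol for four in five; this step's own correction lies inside that range. The class's rule gives a further step's reaction energy with zero-point energy as its electronic reaction energy less 3.8 kcal/mol, give or take 0.8 kcal/mol (how far that range reaches from its median); such a margin covers the correction alone and says nothing of how accurate either reaction energy is. For this step the coarser estimate is 24.2 kcal/mol, the computed value 24.8 kcal/mol: 0.6 kcal/mol away, inside the coarser rule's margin of 1.4 kcal/mol. By the class's median, 28.0 kcal/mol less 3.8 kcal/mol, the estimate for this step is 24.2 kcal/mol: a gap of 0.6 kcal/mol to the computed 24.8 kcal/mol, inside the class's margin of 0.8 kcal/mol; on this step neither rule is the closer.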